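The bonds to be made and broken stand in the labels of `COC[C:3]1=[C:9](Cl)[C@@H:6]2CC[C@H:7]1[C:5]2=[O:4]>>COC[C:3]1=[CH:7]CC[CH:6]=[C:9]1Cl.[C-:5]#[O+:4]`: C6-C5 and C7-C5 break, and every other change is a change of bond order between atoms already joined. As drawn, from left to right, this step is a cheletropic loss of carbon monoxide from a cyclic ketone to a diene. The reactant is a bridged bicyclic ketone with seven ring carbons. C6 and C7 are its two bridgeheads, and each bears one hydrogen. Three bridges join them. The shortest is the carbonyl carbon C5 by itself, doubly bonded to O4. The second is an unlabelled chain of two methylene groups. The third is the alkene unit, in which C3 is bonded to C7, C9 is bonded to C6, and C3 and C9 share a double bond. C3 carries a methoxymethyl group and C9 carries a chlorine atom; neither substituent has a bond on the list of changes. C5 has no substituent beyond O4 and the two bridgehead carbons, and loss of its two ring bonds detaches C5 and O4 as one molecule. In that carbon monoxide, C5-O4 is a triple bond, with a formal negative charge on C5 and a formal positive charge on O4. In the same step, C6-C9 rises to a double bond, C3-C7 rises to a double bond, and C9-C3 drops to a single bond. The new ring is a six-membered carbocycle with two conjugated double bonds, the diene `COC[C:3]1=[CH:7]CC[CH:6]=[C:9]1Cl`. C6 and C7, stereocentres in the ketone, are now its two terminal alkene carbons, each still bearing one hydrogen. Counted from the reactant at its lowest located minimum; in this class one molecule passes through the saddle point; all at B3LYP-D3(BJ)/def2-SVP in the gas phase, the geometries and harmonic frequencies too. Added here is the change in zero-point energy, the energy that a molecule's vibrations keep even at absolute zero. This reaction's barrier: 34.7 kcal/mol in electronic energy, 32.0 kcal/mol with zero-point energy; the correction is -2.7 kcal/mol. 383 reactions of the class are counted: their median correction is -2.5 kcal/mol, and four of five run from -2.8 kcal/mol to -2.3 kcal/mol. Among these reactions a correction of -2.5 kcal/mol brought the electronic barrier to the one with zero-point energy, within a margin of 0.3 kcal/mol, in at least four cases in five. Here: 34.7 kcal/mol less 2.5 kcal/mol leaves 32.2 kcal/mol, against 32.0 kcal/mol computed: 0.2 kcal/mol apart, inside the margin.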